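On seeing `C([C:7](=O)[O-:2])Sc1ccc(S(N2CCN(C)CC2)(=O)=O)cn1.[CH3:1][Br:6]>>C1CN(C)CCN1S(=O)(c1cnc(cc1)SC[C:7](=O)[O:2][CH3:1])=O.[Br-:6]`, the forecaster pictured a backside attack at a methyl carbon, with bromide expected to leave opposite the incoming O2.

The change drawn is an SN2 attack on an alkyl halide by a carboxylate.

Let us read the board slowly. The substrate carries its carboxylate on a methylene group, and that methylene is attached through sulfur to a pyridine ring. The bromomethane offers C1, which bears three hydrogens and Br6. One bond forms, O2-C1, and one breaks, C1-Br6. In the product O2 belongs to an ester and bromide stands alone.

Now we follow the forecaster's thinking. The forecaster assumed that a carbon bearing only hydrogens would offer easy access to O2. The forecaster judged the carboxylate a fairly weak nucleophile because its charge would be spread over two oxygens. The bare anion should stay reactive even so, and bromide should be a good leaving group. The forecaster reasoned that the thioether-bearing methylene and the distant sulfonyl group and pyridine ring would nudge the barrier upward. The forecaster concluded that these points would fix the height of the barrier.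

For the lengths, the forecaster expected the step to be clearly exothermic because bromide would hold negative charge better than a carboxylate. That should make the transition state somewhat early, and the forecaster reasoned that it would stop short of extremely early because carbon-bromine bonds would stretch easily. C1-Br6 should be clearly stretched at the transition state, and O2-C1 should be long beside its length in the ester.

Now we turn to the calculation.

The source of both geometries and energies is a neural network potential named OrbMol v2.

Gas-phase electronic energy is meant, measured from the complex of the two partners, save where noted.

We take the height of the step first, and the calculation gives a barrier that comes to 13.9 kcal/mol. The blind forecast of 13.0 kcal/mol for the barrier came out 0.9 kcal/mol too low. The path started from a single starting conformer.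

Next comes the geometry around C1, which has O2-C1-Br6 at 176° in the transition state. GFN2-xTB yielded both the charges and the Wiberg bond orders. How far have the bonds come at the saddle point? Around C1 we find an O2-C1 bond order of 0.30 at the saddle and a C1-Br6 bond order of 0.60. At the carboxylate end we see a C7-O2 bond order of 1.38. As for the two reactants, the substrate has given up charge at the saddle point, and the bromomethane has taken up charge at the transition state.

Then the lengths, and we begin with the breaking bond. The bromomethane brings C1-Br6 measuring 1.96 Å at the path's start, next to C1-Br6 measuring 2.38 Å at the transition state. The forecast of 2.33 Å for C1-Br6 ended up 0.05 Å too short.

Then the new bond. The ester has O2-C1 at 1.44 Å at the product end, next to O2-C1 measuring 2.03 Å at the saddle. The guess of 2.03 Å for O2-C1 came out right to the printed digit. The potential was fitted to ωB97M-V in def2-TZVPD.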